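`FC(F)[CH2:8][OH:5].Fc1c(F)c(F)c(C[CH:6]=[O:1])c(F)c1F>>FC(F)[CH:8]=[O:5].Fc1c(F)c(F)c(C[CH2:6][OH:1])c(F)c1F`

`FC(F)[CH2:8][OH:5].CC(C)(C)C[CH:6]=[O:1]>>FC(F)[CH:8]=[O:5].CC(C)(C)C[CH2:6][OH:1]`

Read from left to right, both reactions drawn here are of one class: each is an uncatalysed transfer of two hydrogens from an alcohol to a carbonyl group.

The pentafluorophenyl member and the tert-butyl member share one alcohol, `[OH:5][CH2:8]C(F)F`, an ethanol whose terminal carbon bears two fluorine atoms. Its other carbon, C8, carries the hydroxyl oxygen O5 with its hydrogen H5, and also carries H8 among its two hydrogens. The partner in each reaction is an aldehyde: `[O:1]=[CH:6]Cc1c(F)c(F)c(F)c(F)c1F` in the pentafluorophenyl member and `CC(C)(C)C[CH:6]=[O:1]` in the tert-butyl member. In each aldehyde, the carbonyl carbon C6 is double-bonded to O1 and joined to a methylene carbon.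

The bond changes are the same in the two reactions. H8-C8 breaks and H8-C6 forms, which carries H8 from carbon to carbon. O5-H5 breaks and H5-O1 forms, which carries H5 from oxygen to oxygen. C8-O5 rises to a double bond, and C6-O1 drops to a single bond.

The one group that differs stands on the methylene carbon. In the pentafluorophenyl member it is a benzene ring with fluorine on five ring carbons, attached through the sixth; in the tert-butyl member it is a carbon bearing three methyl groups. The methylene carbon is bonded to C6, and the atom through which the group is attached lies two bonds from C6. The group therefore stands not on a reacting atom but on a neighbour of one.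

The alcohol becomes the aldehyde `O=CC(F)F` in each reaction. The partner becomes a primary alcohol: `OCCc1c(F)c(F)c(F)c(F)c1F` in the pentafluorophenyl member and `CC(C)(C)CCO` in the tert-butyl member.

Electronic energy and the gas phase apply to every barrier here; a barrier means, for both members, the height above the separated molecules; two barriers that lie 1.0 kcal/mol or less apart count as too close to call; the geometries come from B3LYP-D3(BJ)/def2-SVP for both levels.

For the pentafluorophenyl member the barrier at B3LYP-D3(BJ)/def2-SVP is 21.6 kcal/mol, for the tert-butyl member it is 23.3 kcal/mol; the gap is 1.7 kcal/mol, and the lower barrier is the pentafluorophenyl member's.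

The pentafluorophenyl member's barrier stands at 31.5 kcal/mol and the tert-butyl member's at 32.4 kcal/mol at ωB97M-V/def2-TZVP; at 0.9 kcal/mol apart the two are too close to call.

Going from B3LYP-D3(BJ)/def2-SVP to ωB97M-V/def2-TZVP, the barrier of the pentafluorophenyl member moves by +9.9 kcal/mol, that of the tert-butyl member by +9.1 kcal/mol: the gap (the tert-butyl member's barrier less the pentafluorophenyl member's) goes from +1.7 kcal/mol to +0.9 kcal/mol and so moves by 0.8 kcal/mol.

For the 271 pairs counted in this class, which 267 reactions make up, barriers move by 9.2 kcal/mol in the median, gaps by 0.4 kcal/mol, each taken without its sign; in eight of ten pairs the gap moves by 0.9 kcal/mol at most; of the 163 pairs whose gap is called at B3LYP-D3(BJ)/def2-SVP, the order at ωB97M-V/def2-TZVP is the same in 126, the reverse in none and too close to call in 37; the class's count takes in this pair too.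

Should a further pair of this class come up, the estimate of the gap at ωB97M-V/def2-TZVP is the gap at B3LYP-D3(BJ)/def2-SVP, to within 0.9 kcal/mol in eight cases of ten; the barriers themselves move at least twice as far: 9.2 kcal/mol in the median against 0.4 kcal/mol; these numbers are on the change of level alone, not on how true either level is.

Worked on this pair: a move of 0.8 kcal/mol, within the allowance of 0.9 kcal/mol; and the order that is called at B3LYP-D3(BJ)/def2-SVP cannot be called at ωB97M-V/def2-TZVP.

How often such an estimate holds was counted on some computed cases of the class; for further cases it may hold less often.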